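How high is the barrier for `c12cc[c:6](cc2cc(Cc2c(C)oc(n2)-c2ccccc2)o1)[CH:8]OCC.[CH2:5]=[CH:1]C#N>>c1ccc(-c2nc(c(C)o2)Cc2cc3c(cc[c:6]([C@@H:8](OCC)[CH2:5][CH:1]C#N)c3)o2)cc1`, and how long is C8-C5 at the saddle point?

The forecaster reasoned that the radical at C8 should be strongly stabilised by the benzofuran ring system and by the lone pair of the alkoxy oxygen. The change drawn is an addition of a carbon radical to an alkene with an acceptor group.

Let us read the drawing together. C8 carries the ethoxy group and the ring carbon C6. C5 is the methylene end of the acrylonitrile, and C1 carries the cyano group. The new bond C8-C5 forms, C5-C1 becomes a single bond, and the product has its radical carbon at C1.

Now back to what the forecaster made of this. It judged the radical at C8 to be nucleophilic. It reasoned that the benzylic delocalisation lost on addition should cost driving force. The forecaster expected the new sigma bond to make the step moderately exothermic all the same. It argued that electron density should flow from the radical into the acceptor orbital of the alkene, and that this should lower the barrier. The forecaster assumed that the large substrate should attract the acrylonitrile by stacking and dispersion. It reasoned that losing part of that attraction should raise the barrier. For the length, it concluded that a well-stabilised radical and a moderately exothermic step should give a somewhat long forming bond.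

Let me now answer from the calculation, one quantity at a time. Energies are gas-phase electronic energy, measured from the complex of both partners. The source of energies and structures is OrbMol v2, which is a neural network potential.

Your first question concerns the height. For this step the computation returns an 8.8 kcal/mol barrier. The blind guess of 10.0 kcal/mol for the barrier was 1.2 kcal/mol too high. Beside it stands a -13.0 kcal/mol reaction energy from the first minimum to the last. One arrangement and conformer of the partners was followed, and a lower one may exist.

Your second question concerns a length, and it helps to look at the neighbouring bonds as well. C5-C1 is the alkene bond of the acrylonitrile, and the optimised structures show C5-C1 measuring 1.33 Å at the path's start, C5-C1 measuring 1.37 Å in the transition state and C5-C1 measuring 1.49 Å at the product end. The drawing keeps C8-C6 single on both sides, and the computed structures have C8-C6 at 1.41 Å in the path's first minimum, C8-C6 measuring 1.44 Å at the transition state and C8-C6 measuring 1.51 Å at the end of the path.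

That leaves the bond you asked about, which exists only in the product as drawn. Here the calculation shows C8-C5 measuring 1.55 Å at the path's end and C8-C5 measuring 2.19 Å at the saddle point. The guess of 2.30 Å for C8-C5 ended up 0.11 Å too long. The potential approximates ωB97M-V with def2-TZVPD.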